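`CC[c:8]1o[cH:4][cH:1][cH:5]1.C=C[CH:9]=[O:2]`

Ring where the bonds change: C4, C1, C5, C8, O2, C9. At the saddle point these reacting atoms form a ring of six, and the shape is endo. The partners are the furan `CC[c:8]1[cH:5][cH:1][cH:4]o1`, with its ethyl group on C8, and the enal `C=C[CH:9]=[O:2]`, which reacts through its aldehyde group, C9 and O2; its vinyl group stays as drawn. With labels: `CC[c:8]1o[cH:4][cH:1][cH:5]1.C=C[CH:9]=[O:2]>>C=C[C@H:9]1[C@@H:4]2O[C@@:8](CC)([CH:5]=[CH:1]2)[O:2]1`.

Reading the structures: C4-C9 forms and C8-O2 forms. C4-C1 drops to a single bond, C5-C8 drops to a single bond, and C9-O2 drops to a single bond. C1-C5 rises to a double bond. The product `C=C[C@@H:9]1[O:2][C@:8]2(CC)[CH:5]=[CH:1][C@H:4]1O2` is bicyclic, with the ring oxygen of the furan as a bridge between C4 and C8. C8 ends up bonded to two oxygens and the ethyl group.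

Note on method: all geometries, the saddle point and the minima on both sides, were optimised at B3LYP-D3(BJ)/def2-SVP in the gas phase. Every other level is a single point on those geometries.

Questions for myself. How high is the barrier at the geometry's own level? What does each of the other two levels do to it, which way and by how much? Where does the product lie relative to the two reactants at each level?

Convention for everything below: energies are given in electronic energy at B3LYP-D3(BJ)/def2-SVP in the gas phase, unless something else is named, and a barrier is counted from the separated molecules.

Shifts come ahead of the barriers. As for one of the two single-point levels, going from B3LYP-D3(BJ)/def2-SVP to M06-2X/6-31G(d)//B3LYP-D3(BJ)/def2-SVP, in electronic energy in the gas phase, lowers the barrier, counted from the separated molecules, by 1.4 kcal/mol. As for the other, going from B3LYP-D3(BJ)/def2-SVP to PBE0-D3(BJ)/def2-TZVP//B3LYP-D3(BJ)/def2-SVP, in electronic energy in the gas phase, lowers the barrier, counted from the separated molecules, by 2.0 kcal/mol.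

Now the barriers themselves, same order of levels: on the geometries optimised at B3LYP-D3(BJ)/def2-SVP, the saddle point's and those of the minima on both sides, the barrier in electronic energy above the separated molecules in the gas phase comes to 22.7 kcal/mol at B3LYP-D3(BJ)/def2-SVP, 21.2 kcal/mol at M06-2X/6-31G(d) and 20.7 kcal/mol at PBE0-D3(BJ)/def2-TZVP.

Reaction energies, same order again. The optimised structures yield a 7.0 kcal/mol reaction energy in electronic energy between the separate, relaxed molecules of the two sides at B3LYP-D3(BJ)/def2-SVP in the gas phase. Next in the order comes a -0.7 kcal/mol reaction energy in electronic energy between the separate, relaxed molecules of the two sides at M06-2X/6-31G(d)//B3LYP-D3(BJ)/def2-SVP in the gas phase. The remaining single points leave a 2.4 kcal/mol reaction energy in electronic energy between the separate, relaxed molecules of the two sides at PBE0-D3(BJ)/def2-TZVP//B3LYP-D3(BJ)/def2-SVP in the gas phase.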